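`CO[C:9]1=[CH:2][CH:5]=[CH:1]C1.C[N:8]=[O:6]>>CO[C@@:9]12C[C@@H:1]([CH:5]=[CH:2]1)[O:6][N:8]2C`

`C[C:9]1=[CH:2][CH:5]=[CH:1]C1.C[N:8]=[O:6]>>C[C@:9]12C[C@H:1]([CH:5]=[CH:2]1)[O:6][N:8]2C`

Each of the two reactions drawn here, read from left to right, is a hetero-Diels-Alder reaction of a diene with a heterodienophile.

The single change between the two structures is the group on C9: a methoxy group in the methoxy member, a methyl group in the methyl member. In both members the diene is a five-membered carbon ring with double bonds at C9-C2 and C5-C1, linked by the single bond C2-C5, and a methylene group closes the ring between C1 and C9. The partner in both is nitrosomethane, with a methyl group on N8 and a double bond N8-O6. Two bonds form in each reaction: C9-N8 and C1-O6. C9-C2, C5-C1 and N8-O6 each drop to a single bond, and C2-C5 rises to a double bond. No bond is lost outright. The changed group stands directly on C9, one of the two carbons that take up a new bond, and it stays there in the product. Each product is bicyclic: C9, C2, C5, C1, O6 and N8 make up a six-membered ring, which the methylene group bridges between C1 and C9. C9 and C1 are the bridgeheads, and N8 still carries its methyl group.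

A gap is called only where it is larger than 1.0 kcal/mol; all barriers here are electronic energies from one level, B3LYP-D3(BJ)/def2-SVP; the zero of both barriers is the separated molecules; the geometries come from the gas phase for both media.

The methoxy member comes to a barrier of 11.8 kcal/mol in the gas phase, the methyl member to one of 13.1 kcal/mol; the methoxy member's is the lower by 1.3 kcal/mol.

In a conductor-like polarizable continuum model of acetonitrile one finds a barrier of 12.0 kcal/mol for the methoxy member and of 12.7 kcal/mol for the methyl member; the gap, 0.7 kcal/mol, is too close to call.

The change from the gas phase to the conductor-like model of acetonitrile moves the methoxy member's barrier by +0.2 kcal/mol and the methyl member's by -0.4 kcal/mol; the methyl member's barrier less the methoxy member's makes a gap of +1.3 kcal/mol before the change and of +0.7 kcal/mol after, a move of 0.6 kcal/mol.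

For the 501 pairs counted in this class, which 513 reactions make up, barriers move by 0.9 kcal/mol in the median, gaps by 0.6 kcal/mol, each taken without its sign; in eight of ten pairs the gap moves by 1.3 kcal/mol at most; the order that is called in the gas phase, in 350 pairs, stands in the conductor-like model of acetonitrile in 322, is turned round in none and is too close to call in 28; this pair is among those counted.

Should a further pair of this class come up, the gap in the conductor-like model of acetonitrile is estimated as the gap in the gas phase, plus or minus 1.3 kcal/mol in eight cases of ten; against a gap's 0.6 kcal/mol, a barrier's own median move is 0.9 kcal/mol: more, but not twice as much; what is counted is how the change of medium carries through a pair, not the error of the continuum model.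

With 0.6 kcal/mol, the move of this pair's gap lies within the 1.3 kcal/mol that eight of ten keep; the pair's order, called in the gas phase, comes too close to call in the conductor-like model of acetonitrile.

How often such an estimate holds was counted on some computed cases of the class; for further cases it may hold less often.

The members are compared by their exo transition states, and the endo ones are left out. With the geometries unchanged, a better level, ωB97M-V/def2-TZVP, gives gas-phase barriers of 19.9 kcal/mol for the methoxy member and 21.6 kcal/mol for the methyl member.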